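Around the reacting atoms of `COC(=O)[C:9]1=[C:1](C(F)(F)F)[N:5](C)[C:7](=[O:6])[C:4]1=O>>COC(=O)[C:9](/[C:1](C(F)(F)F)=[N:5]/C)=[C:4]=O.[C-:7]#[O+:6]`, the drawing places a methyl group on N5, a trifluoromethyl group on C1 and a methyl ester on C9. The step drawn here, read from left to right, is a loss of carbon monoxide from a pyrrole-2,3-dione to an imidoylketene. The reactant, `COC(=O)[C:9]1=[C:1](C(F)(F)F)[N:5](C)[C:7](=[O:6])[C:4]1=O`, is a single ring of five atoms, four carbons and one nitrogen. Within that ring N5 is bonded to C1 and to C7, C7 is bonded to C4, C4 is bonded to C9, and C9 is joined to C1 by a double bond. C7 carries O6 as a carbonyl oxygen, and C4 carries a carbonyl oxygen of its own, with the two carbonyl carbons directly bonded to each other. C7 is also bonded to the ring nitrogen, as the carbonyl carbon of an amide. The two bonds that break are N5-C7 and C7-C4, the two that hold C7 in the ring. No bond forms between atoms that are apart in the reactant. The ring opens, and two molecules stand on the product side. One of them is the open chain `C/[N:5]=[C:1](/[C:9](=[C:4]=O)C(=O)OC)C(F)(F)F`, in which C9 is bonded to C1, to C4 and to the ester carbon. N5-C1 rises to a double bond, that of an imine. C4-C9 rises to a double bond, and C4 is the central carbon of a ketene, with a double bond to its oxygen as well. C9-C1 drops to a single bond. The other molecule is carbon monoxide, `[C-:7]#[O+:6]`, made up of C7 and O6. C7-O6, a double bond in the ring, is drawn there as a triple bond, with a formal negative charge on C7 and a formal positive charge on O6. Electronic energies in the gas phase are used throughout; a reaction energy is the difference between the separate, relaxed molecules of the two sides; the geometries come from B3LYP-D3(BJ)/def2-SVP and stay the same at both levels. The reaction energy of this step is 35.2 kcal/mol at B3LYP-D3(BJ)/def2-SVP, 26.1 kcal/mol at B3LYP-D3(BJ)/def2-TZVP: a shift of -9.1 kcal/mol. Over 226 counted steps of this class, the median shift is -9.1 kcal/mol and eight of ten fall between -9.6 kcal/mol and -8.5 kcal/mol; this step, one of those counted, lies inside that span. Given a further step of the class, the class's rule gives that step's reaction energy at B3LYP-D3(BJ)/def2-TZVP as the one at B3LYP-D3(BJ)/def2-SVP less 9.1 kcal/mol; 0.6 kcal/mol is the margin (how far that span reaches from its median); that margin is on the change of level alone. On this step 35.2 kcal/mol less 9.1 kcal/mol gives 26.1 kcal/mol, which is the value computed at B3LYP-D3(BJ)/def2-TZVP to the tenth.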